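`CO[C:7](=O)[C@@:3]1(C)[CH:6]=[CH:5][C:8](C2CCC2)=[CH:2]1`

The molecule is built on a five-membered carbon ring. Ring carbon C3 carries a methyl group and the ester carbon C7, and it has no hydrogen. Its neighbour C6 carries one hydrogen and is doubly bonded to C5. The other neighbour of C3 is C2, doubly bonded to C8, and C8 carries the cyclobutyl group. The reaction as drawn is `CO[C:7](=O)[C@@:3]1(C)[CH:6]=[CH:5][C:8](C2CCC2)=[CH:2]1>>CO[C:7](=O)[C@@H:6]1[C:3](C)=[CH:2][C:8](C2CCC2)=[CH:5]1`.

The step drawn here, read from left to right, is a [1,5]-sigmatropic shift of an acyl group around a cyclopentadiene ring.

Which bonds change? The new bond C7-C6 forms and C7-C3 breaks in the same step. As drawn, C3-C2 and C5-C8 rise to double bonds, while C6-C5 and C8-C2 drop to single bonds. On the product side, C6 carries the hydrogen and the ester group, C3 carries the methyl group alone, and the cyclobutyl group stays on C8.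

What should this step look like from the structures alone? The forecaster expected the shift of C7 to be easier than that of a plain alkyl group, because the ester carbonyl could accept electron density from the ring. The forecaster judged the step to be somewhat downhill, with a cyclic transition state. From this one would expect a transition state roughly midway between the two ends. The breaking bond and the forming bond should change together, with neither clearly leading. The forecaster reasoned that a concerted pericyclic process would pass through a single transition state, so the path should run as one smooth stage.

For the path that now comes, the level is B3LYP-D3(BJ)/def2-SVP in the gas phase and the energies are given in electronic energy, unless something else is named; a barrier is counted from the minimum at the reactant end of the path. By bond order is meant the Wiberg bond order in the IAO basis.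

How do the atoms stand on the climb? On C7, with its two neighbours C3 and C6, the calculation finds that at 25% of the stretch of the path in which the bonds change the electronic energy at B3LYP-D3(BJ)/def2-SVP in the gas phase is 15.0 kcal/mol above the minimum at the reactant end of the path, with C7-C6 at 2.14 Å (bond order 0.10), C7-C3 at 1.64 Å (0.81).

Where does the transition state lie? The transition state lies at 51% of the stretch of the path in which the bonds change. The blind forecast that the transition state would be central holds: the two forming and breaking bonds have made 49% of their change in bond order at the transition state, on average: by that measure (under 40% early, over 60% late) it is central; where it lies on the way, in per cent of the stretch, is another measure.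

How high is the barrier? The calculation puts it at a 31.1 kcal/mol barrier in electronic energy above the minimum at the reactant end of the path at ωB97M-V/def2-TZVP//B3LYP-D3(BJ)/def2-SVP in the gas phase. The path itself has a 28.2 kcal/mol barrier in electronic energy above the minimum at the reactant end of the path at B3LYP-D3(BJ)/def2-SVP in the gas phase. The blind forecast of 23.0 kcal/mol for the barrier in electronic energy above the minimum at the reactant end of the path at B3LYP-D3(BJ)/def2-SVP in the gas phase came out 5.2 kcal/mol too low.

As to the sequence of the two bond changes, the blind forecast that the two bonds would change together along the path is left without a verdict here.

And the shape of the path? The forecast that the path would run in one stage holds: along the path the bonds change in one stage.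

On the other side of the transition state, C7 is again the atom to look at: at 98% of the stretch of the path in which the bonds change the electronic energy at B3LYP-D3(BJ)/def2-SVP in the gas phase is 5.6 kcal/mol above the minimum at the reactant end of the path, with C7-C6 at 1.55 Å (bond order 0.88), C7-C3 at 2.27 Å (0.06). At 98% of that stretch the path is not yet at its end: the energy there lies 9.3 kcal/mol above the minimum at the product end of the path. The step comes out with a -3.7 kcal/mol reaction energy in electronic energy between the minima at the two ends of the path at B3LYP-D3(BJ)/def2-SVP in the gas phase.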